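`N#Cc1cccc([N:5]2[CH2:6][C:4]2(C#N)C#N)c1`

Which groups sit on the reacting atoms? Two cyano groups sit on the ring carbon C4, and that carbon carries no hydrogen. Its ring neighbour, C6, is a methylene carbon with two hydrogens and no substituent. The third ring atom, N5, bears an aryl ring, and that aryl ring has its own cyano group meta to N5. The molecule therefore holds three cyano groups, two on one ring carbon and one on the aryl ring.

What is the whole change as drawn? The reaction is `N#Cc1cccc([N:5]2[CH2:6][C:4]2(C#N)C#N)c1>>N#Cc1cccc([N+:5](=[CH2:6])[C-:4](C#N)C#N)c1`. The reactant is an aziridine, a three-membered ring of one nitrogen and two carbons. The product has an open chain in place of that ring. No atom joins or leaves, so the product is an isomer of the reactant.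

Which bonds change? The ring bond between the two carbons is the one that goes: C4-C6 breaks. N5-C6 rises to a double bond. N5 stays singly bonded to C4, and C6 and C4 are now joined only through N5. One bond breaks and none forms.

Where do the formal charges stand? The reactant bears none. In the product, N5 carries a formal plus and C4 a formal minus, so two opposite formal charges sit on neighbouring atoms of a molecule that is neutral overall.

Does anything else change as drawn? No hydrogen moves: the two on C6 stay on C6, and the aryl ring keeps its four. The bonds of the aryl ring are the same on both sides, and so are those of all three cyano groups. The whole change is confined to the three former ring atoms.

How high is the barrier to this opening?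

Each number in a solvent rests on single points at the gas-phase geometries, in electronic energy at B3LYP-D3(BJ)/def2-SVP, and is set against the gas phase; the barrier is counted from the minimum at the reactant end of the path; up to 0.5 kcal/mol counts as about the same. The calculation finds a barrier of 25.2 kcal/mol in the gas phase for the opening of this ring. The conductor-like model lowers the barrier by 2.2 kcal/mol in acetonitrile and lowers it by 1.0 kcal/mol in toluene. SMD lowers the barrier by 2.1 kcal/mol in acetonitrile and lowers it by 1.3 kcal/mol in toluene. Which of the two continuum models is used, the conductor-like one or SMD, moves the barrier by no more than 0.5 kcal/mol for either solvent.

By charge is meant the IAO charge. The labelled atoms are N5, the nitrogen that bears the aryl ring, C6, the methylene carbon, and C4, the carbon with two cyano groups; C4-C6 breaks and N5-C6 rises to a double bond. The labelled atoms bear 0.16 e less charge, whatever its sign, at the transition state than at the reactant end of the path. Of every 100 steps computed alike whose labelled atoms bear over 0.10 e less charge, signs aside, at the transition state, acetonitrile in the conductor-like model lowers the barrier in 31, leaves it about the same in 36 and raises it in 33: this step is one of the 31 with the lower barrier; in SMD acetonitrile lowers this step's barrier. This step's gas-phase barrier is better taken from ωB97M-V/def2-TZVP, which on the same geometries gives 33.4 kcal/mol.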